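`CO[C:5]1([O:2]C)[O:4][CH:9]1N`

Note to self, reading the drawing: C5 carries two methoxy groups, O2 being the oxygen of one of them, and its neighbour C9 carries an amino group and one hydrogen. The reaction as drawn: `CO[C:5]1([O:2]C)[O:4][CH:9]1N>>CO[C:5](=[O:4])[CH:9](N)[O:2]C`. The steps of one class all share one pattern of changing bonds between the same elements; in this step a carbon-oxygen bond forms, two carbon-oxygen bonds break and a carbon-oxygen single bond becomes a double bond; the members are steps that start from one molecule, taken from two public data sets and computed anew. Of a structure only the changing bonds, and which of them have an atom in common, decide on membership; 10 non-hydrogen atoms is the largest member's size.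

Now the atoms. C5, C9 and O4 make up a ring of three atoms, an epoxide. Counting around C5 gives three oxygens, namely O2, O4 and the unlabelled methoxy oxygen, plus C9, with no hydrogen on it. C9 has O4, the amino nitrogen, its hydrogen and C5. O4 is bonded to both ring carbons, and O2 links C5 to a methyl group. C9-O4 breaks, and the ring of three atoms opens. C5-O2 breaks and C9-O2 forms. C5-O4 rises to a double bond. The reacting atoms are C5, O2, C9 and O4, and at the saddle point they form a ring of four atoms. What is new in the product, an open-chain methyl ester, is the carbonyl at C5, with O4 as its oxygen, and the methoxy group on C9, which now bears O2, the amino group and one hydrogen.

B3LYP-D3(BJ)/def2-SVP for energies, geometries and harmonic frequencies alike, an ideal gas at 298.15 K and 1 atm; in this class one molecule passes through the saddle point, and barriers count from the minimum at the reactant end of the path. To the electronic barrier are added the changes in zero-point energy and thermal enthalpy and the entropy term, which is minus the temperature times the change in entropy. This step's barrier is 13.5 kcal/mol in electronic energy and 11.9 kcal/mol in free energy: a correction of -1.6 kcal/mol. Counted over 110 of the class's steps, the correction has a median of -2.1 kcal/mol; the middle four fifths reach from -3.4 kcal/mol to -0.9 kcal/mol; the step told here lies inside that range. For a further step of the class: its electronic barrier less 2.1 kcal/mol, margin 1.3 kcal/mol: enough in at least four of five counted steps. Checked on this step itself: 11.4 kcal/mol from the rule, 11.9 kcal/mol from the calculation, a distance of 0.5 kcal/mol, inside the margin.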